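`CO[c:2]1c(=O)o[cH:3][cH:4][cH:9]1.CO[C:1]#[CH:7]>>CO[C@:2]12C(=O)O[C@H:3]([CH:4]=[CH:9]1)[CH:7]=[C:1]2OC`

`CO[c:2]1c(=O)o[cH:3][cH:4][cH:9]1.C[C:1]#[CH:7]>>CO[C@:2]12C(=O)O[C@H:3]([CH:4]=[CH:9]1)[CH:7]=[C:1]2C`

Read from left to right, both reactions drawn here are of one class: each is a Diels-Alder reaction of a 2-pyrone with an alkyne.

The group on C1 is the one change between the two reactions: a methoxy group in the methoxy member and a methyl group in the methyl member. C1 is an alkyne carbon and gains a bond in the reaction, so the changed group sits directly on a reacting atom. C7, the other alkyne carbon, carries a hydrogen atom. The second reactant is the same in both members: a six-membered lactone ring of five carbon atoms and one oxygen atom, with a methoxy group on C2. This ring runs from C2 through the carbonyl carbon and the ring oxygen to C3, then through C4 and C9 back to C2. In both members two bonds form, C2-C1 and C3-C7, and none breaks. C1-C7 is a triple bond in the alkyne and a double bond in the product. C2-C9 and C4-C3 each drop to a single bond, and C9-C4 rises to a double bond. Each product is a bridged bicyclic lactone with C2 and C3 as bridgeheads, joined by three two-atom bridges: the lactone unit, C9-C4 and C1-C7.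

Either member's barrier starts from the separated molecules; the geometries come from B3LYP-D3(BJ)/def2-SVP for both levels; gaps of 1.0 kcal/mol or less are left uncalled; every barrier below is an electronic energy in the gas phase.

The barriers at B3LYP-D3(BJ)/def2-SVP are 16.3 kcal/mol for the methoxy member and 17.5 kcal/mol for the methyl member; the gap is 1.2 kcal/mol, and the lower barrier is the methoxy member's.

At B3LYP-D3(BJ)/def2-TZVP, the methoxy member has a barrier of 20.7 kcal/mol and the methyl member one of 21.8 kcal/mol: the two lie 1.1 kcal/mol apart, and the methoxy member has the lower barrier.

The methoxy member's barrier moves by +4.4 kcal/mol from B3LYP-D3(BJ)/def2-SVP to B3LYP-D3(BJ)/def2-TZVP, the methyl member's by +4.3 kcal/mol; the methyl member's barrier less the methoxy member's makes a gap of +1.2 kcal/mol before the change and of +1.1 kcal/mol after, a move of 0.1 kcal/mol.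

With 533 pairs of 315 reactions of this class counted, the same change of level moves a barrier by 3.7 kcal/mol in the median and a pair's gap by 0.5 kcal/mol, sizes without sign; eight of ten gaps move by 1.0 kcal/mol or less; among the 344 pairs with a called gap at B3LYP-D3(BJ)/def2-SVP the order is the same at B3LYP-D3(BJ)/def2-TZVP for 296, the other way round for none and too close to call for 48; the count takes in this pair too.

With a further pair of the class in view, take the gap at B3LYP-D3(BJ)/def2-SVP as the estimate of the gap at B3LYP-D3(BJ)/def2-TZVP, usually to within 1.0 kcal/mol; the barriers themselves move at least twice as far: 3.7 kcal/mol in the median against 0.5 kcal/mol; these numbers leave aside how near either level comes to the truth.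

This pair's gap moves by 0.1 kcal/mol, within the allowance of 1.0 kcal/mol; and the order stands: the lower barrier is the methoxy member's at B3LYP-D3(BJ)/def2-SVP and at B3LYP-D3(BJ)/def2-TZVP.

How often such an estimate holds was counted on some computed cases of the class; for further cases it may hold less often.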